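Start with what the forecaster could see, and what it could not. The forecaster could see the structures, the bonds that change, the level and the medium; it could not see a single number of the calculation. You are going to take the same seat for a moment, so take the step as drawn: `C[C@H:7]1[CH:8]=[C:4](c2cccc([N+](=O)[O-])c2)[CH2:1][C:3](=O)[O:2]1>>C/[CH:7]=[CH:8]/[C:4](c1cccc([N+](=O)[O-])c1)=[CH2:1].O=[C:3]=[O:2]`.

The step drawn here, read from left to right, is a retro-hetero-Diels-Alder loss of carbon dioxide from a 3,6-dihydro-2-pyranone to a diene.

What do you see on the left? You see a six-membered ring with an ester group built into it. C3 bears the carbonyl oxygen and is bonded to O2. C7 bears a methyl group and is bonded to O2 and C8. C8 is double-bonded to C4, and C4 bears the nitrophenyl ring. C1 is the methylene between C4 and C3. And on the right? There you find a diene and carbon dioxide, which holds C3 and O2. C1-C3 breaks and C7-O2 breaks. C4-C8 drops to a single bond. C1-C4, C8-C7 and O2-C3 each rise to a double bond.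

What would the barrier come from? The forecaster reasoned that no new bond would form between the fragments, and that the cost would come from stretching two sigma bonds. The growing diene and the carbon dioxide should repay that cost only in part at the transition state. The forecaster inferred a figure for the barrier from that balance.

How would the two breaking bonds stretch? The forecaster judged that the carbon-oxygen bond would be the weaker and the more polar of the two. The methyl group on C7 should stabilize partial positive character there, and that bond should then stretch the further. C1-C3 would be a carbon-carbon bond to a carbonyl carbon, and it should trail somewhat. The forecaster inferred a length for each bond from this contrast.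

And the look of the transition state? The forecaster pictured both bonds as elongated and the diene as partly formed with the fragments still bound, and it concluded that the transition state would be central.

Now you leave that seat and open the calculation. The level is ωB97M-V/def2-TZVP//B3LYP-D3(BJ)/def2-SVP in the gas phase and the energies are given in electronic energy, unless something else is named; a barrier is counted from the minimum at the reactant end of the path.

How high is the barrier? The climb comes out as a 37.9 kcal/mol barrier in electronic energy above the minimum at the reactant end of the path at ωB97M-V/def2-TZVP//B3LYP-D3(BJ)/def2-SVP in the gas phase. The blind forecast of 36.0 kcal/mol for the barrier in electronic energy above the minimum at the reactant end of the path at ωB97M-V/def2-TZVP//B3LYP-D3(BJ)/def2-SVP in the gas phase lies 1.9 kcal/mol under the calculated value and counts as a hit. For the step as a whole the calculation adds a reaction energy of 1.0 kcal/mol in electronic energy between the minima at the two ends of the path at ωB97M-V/def2-TZVP//B3LYP-D3(BJ)/def2-SVP in the gas phase.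

Next, the carbon-oxygen bond. The path starts with C7-O2 measuring 1.44 Å at the reactant end of the path and reaches C7-O2 measuring 2.25 Å at the transition state. The forecast of 2.25 Å for C7-O2 is exactly the calculated value and counts as a hit.

What about the carbon-carbon bond? In the computed structures you find C1-C3 measuring 1.52 Å at the reactant end of the path, then C1-C3 measuring 1.70 Å at the transition state. The forecast of 2.05 Å for C1-C3 is 0.35 Å longer than the calculated value.

Now you can read the bonds a second way. By bond order is meant the Wiberg bond order in the IAO basis, by charge the IAO charge, at B3LYP-D3(BJ)/def2-SVP. The bond order of C7-O2 at the transition state, 0.25, is smaller than that of C1-C3, 0.69. C7-O2 has covered 73% of the way to its product bond order at the transition state, and C1-C3 has covered 28% of the way to its product bond order. Along the path C1-C3 lags behind C7-O2.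

What of the remaining bonds in the ring? Around the carbon framework stand a C1-C4 bond order of 1.20 at the transition state, a C8-C7 bond order of 1.45 and a C4-C8 bond order of 1.40. The departing carbon dioxide unit shows an O2-C3 bond order of 1.49.

Put the two breaking bonds on one scale, and on average the two breaking bonds stand at 50% of their change in bond order. The path has a single stage.

Where on that path does the saddle point stand? The blind forecast that the transition state would be central holds: the saddle point is central.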